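Six atoms carry all the change in `C1COC(/[CH:7]=[CH:2]\[O:1][CH2:9][CH:6]=[CH2:3])O1`: O1, C2, C7, C3, C6 and C9. At the saddle point they close up into a ring of six reacting atoms, and the calculation finds it as a chair. Reading the drawn chain, O1 is bonded to C2 on one side and to the allylic methylene C9 on the other. C2 is doubly bonded to C7, and C7 carries the dioxolane. At the other end C6 is doubly bonded to the terminal methylene C3.

To reach `C1COC([C@H:7]([CH2:3][CH:6]=[CH2:9])[CH:2]=[O:1])O1`, C7-C3 forms and O1-C9 breaks. C2-O1 rises to a double bond, which gives the aldehyde, and C9-C6 rises to a double bond, which gives the new terminal alkene. C7-C2 drops to a single bond, and C6-C3 drops to a single bond. The dioxolane comes through untouched, now sitting on the carbon that holds both the aldehyde and the allyl group.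

How high is the climb to that chair, and how does the figure depend on the level that is asked? A word on bookkeeping comes ahead of any energy: barriers are counted from the reactant at its lowest located minimum; unless something else is named they are given in electronic energy, in the gas phase, at B3LYP-D3(BJ)/def2-SVP. The saddle point and the minima on both sides were optimised at B3LYP-D3(BJ)/def2-SVP, and every other level is a single point on those structures.

Going through the levels one after another, the barrier in electronic energy above the reactant at its lowest located minimum in the gas phase, always with the saddle point and the minima on both sides as optimised at B3LYP-D3(BJ)/def2-SVP, comes to 24.1 kcal/mol at B3LYP-D3(BJ)/def2-SVP, 26.9 kcal/mol at PBE0-D3(BJ)/def2-SVP and 26.9 kcal/mol at PBE0-D3(BJ)/def2-TZVP. With the basis set kept and the other method put in, set against B3LYP-D3(BJ)/def2-SVP, PBE0-D3(BJ)/def2-SVP//B3LYP-D3(BJ)/def2-SVP raises the barrier, counted from the reactant at its lowest located minimum, by 2.7 kcal/mol, both in electronic energy in the gas phase. With the second basis set as well, set against B3LYP-D3(BJ)/def2-SVP, PBE0-D3(BJ)/def2-TZVP//B3LYP-D3(BJ)/def2-SVP raises the barrier, counted from the reactant at its lowest located minimum, by 2.8 kcal/mol, both in electronic energy in the gas phase.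

What does the product side look like? At the geometry's own level the step shows a reaction energy in electronic energy between the separate, relaxed molecules of the two sides at B3LYP-D3(BJ)/def2-SVP in the gas phase that comes to -18.7 kcal/mol. The next level in line yields a reaction energy in electronic energy between the separate, relaxed molecules of the two sides at PBE0-D3(BJ)/def2-SVP//B3LYP-D3(BJ)/def2-SVP in the gas phase that comes to -19.9 kcal/mol. The remaining level returns a reaction energy in electronic energy between the separate, relaxed molecules of the two sides at PBE0-D3(BJ)/def2-TZVP//B3LYP-D3(BJ)/def2-SVP in the gas phase that comes to -18.1 kcal/mol.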